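In `C/[N:2]=[CH:8]/[C:9](Br)=[C:6](/C)[CH3:1]>>C[NH:2]/[CH:8]=[C:9](/Br)[C:6](C)=[CH2:1]`, H1-N2 has to be made and H1-C1 has to be broken.

The step drawn here, read from left to right, is a [1,5] sigmatropic shift of hydrogen from a methyl group, cis to the imine carbon and facing the lone pair of nitrogen, to the nitrogen of a 1-azadiene, giving a dienamine.

What is the molecule on the left? It is an imine whose nitrogen, N2, carries a methyl group and has a lone pair to receive H1. The imine carbon is C8, which bears one hydrogen. C9 carries bromine. C6 carries two methyl groups, and C1 is the carbon of the one that holds H1 among its three hydrogens.

What is the molecule on the right? It is the dienamine, in which N2 is an amine nitrogen holding the former H1 and its methyl group. C1 has become a methylene end, with two hydrogens left on it.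

What happens to the drawn double bonds? C8-N2 drops to a single bond, and C9-C8 rises to a double bond. C6-C9 drops to a single bond, and C1-C6 rises to a double bond.

A single level serves throughout, B3LYP-D3(BJ)/def2-SVP in the gas phase, for geometries and harmonic frequencies too; both reaction energies are taken between the reactant and the product, each at its lowest located minimum, the reactant side's energy being taken off the product side's; in this class one molecule becomes another; free energies are for ideal gases at 298.15 K, each species at 1 atm.

The electronic reaction energy of this step, 3.3 kcal/mol, becomes 5.0 kcal/mol in free energy: the correction amounts to +1.7 kcal/mol.

+0.9 kcal/mol is the entropy term by itself: with the count of molecules unchanged, translation carries over and rotation nearly so; zero-point energy and thermal enthalpy make up the other +0.8 kcal/mol of the correction.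

Across all classes, over 14,077 computed steps in which one molecule becomes another (none larger than 26 non-hydrogen atoms), the median correction is 0.0 kcal/mol, four in five from -1.7 kcal/mol to +2.8 kcal/mol; so a step of no known class is estimated by its electronic reaction energy unchanged, with 2.8 kcal/mol as the margin.

In this class by itself 71 steps are counted: a median correction of +1.2 kcal/mol, with four in five from +0.7 kcal/mol to +2.0 kcal/mol; the step told here stands inside that range.

The finer rule puts the reaction energy in free energy of a further step of the class at its electronic reaction energy plus 1.2 kcal/mol, margin 0.8 kcal/mol, that range's farthest reach from its median; what the margin covers is the correction's spread, not the error of a reaction energy.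

This step by the coarser rule: 3.3 kcal/mol unchanged, against 5.0 kcal/mol from the calculation, a gap of 1.7 kcal/mol, inside that rule's margin of 2.8 kcal/mol.

The class's rule yields 3.3 kcal/mol plus 1.2 kcal/mol, that is 4.5 kcal/mol, and leaves 0.5 kcal/mol to the computed 5.0 kcal/mol: inside the class's margin of 0.8 kcal/mol; of the two the class's rule lands nearer.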